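Which bonds have to be made and broken in `O=[C:4]1[CH:8]=[C:6](c2ccccc2)[C@H:1]1c1ccncc1>>O=[C:4]=[CH:8]/[C:6](c1ccccc1)=[CH:1]\c1ccncc1`? As drawn, one bond breaks, C4-C1, and no pair of atoms that stand apart in the reactant is joined in the product. Along the same chain of carbons the drawn order changes too: C4-C8 rises to a double bond, C6-C1 rises to a double bond, and C8-C6 drops to a single bond.

The step drawn here, read from left to right, is an electrocyclic ring opening of a cyclobutenone to a vinylketene.

What is the reactant, atom by atom? It is a four-membered ring of carbons with a ketone in the ring and one ring double bond. C4 is the carbonyl carbon and bears the oxygen. C8 is bonded to C4 and joined by the double bond to C6. C1 is the saturated ring carbon, bonded to both C6 and C4, and it is drawn as a stereocentre.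

What does the product look like? The four-membered ring is gone, and an open chain stands in its place. The oxygen stays on C4, which now has double bonds on both sides, one to the oxygen and one to C8. That pair of double bonds is the ketene unit. C8 is singly bonded to C6, and C6 is doubly bonded to C1, an alkene carbon in the product.

Which groups sit on the reacting atoms? C1 bears one hydrogen and a pyridine ring, attached through the ring carbon opposite the ring nitrogen. C6 bears a phenyl group. C8 bears one hydrogen, and C4 bears no group beyond its oxygen. The two aromatic rings therefore stand on neighbouring atoms, C6 and C1, in both structures.

Does anything else change in the drawing? The phenyl group and the pyridine ring are drawn alike on both sides, and no hydrogen moves.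

Where on its path, then, does the saddle point of this step lie, and where does that stand among steps of its class?

Energies are electronic, at B3LYP-D3(BJ)/def2-SVP in the gas phase, counted from the minimum at the reactant end of the path; how far a bond has come means the share made of its change in Wiberg bond order between the path's two ends. 23.7 kcal/mol up to the saddle point, +0.3 kcal/mol from end to end of the path. At the saddle point C4-C1 measures 2.16 Å (bond order 0.36). The breaking bond has come 62% of its way at the saddle point; the 709 steps of its class computed alike show a median of 59%, eight of ten between 56% and 63%: this step lies at the upper edge of that span, within a point of its end. Halved at the median of their reaction energies, -1.0 kcal/mol, these steps show a median of 58% at the saddle points of the half with the lower reaction energies and of 60% in the other half: in this class the bonds have come less far at the saddle points of the steps with the lower reaction energies; this step is of the half with the higher reaction energies. Three classes computed alike, in the order of their median reaction energies, each with that median and with the median of how far the bonds have come at its saddle points: a gas-phase insertion of a singlet carbene into the O-H bond of a single alcohol molecule, 86 steps: -65.5 kcal/mol, 48%; a 1,3-dipolar cycloaddition of a sulfine (a thiocarbonyl oxide) to an alkene, 511 steps: -32.1 kcal/mol, 37%; this step's class, 709 steps: -1.0 kcal/mol, 59%. Within 4 points of the median of this step's class: there lie eight of ten or more of its steps, and so much a next step of the class has to allow for; less far the lower that next step's reaction energy. At the more reliable ωB97M-V/def2-TZVP the median reaction energy for the 1,3-dipolar cycloaddition of a sulfine to an alkene would be about -28 kcal/mol in place of -32.1 kcal/mol.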